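Seeing `[CH:3]#[N+:6][NH-:9].COC[C:7]1=[CH:2]CCCC1>>COC[C@:7]12CCCC[C@H:2]1[NH:9][N:6]=[CH:3]2` on the board, the forecaster thought of a linear dipole that would add across a ring double bond. The step drawn here, read from left to right, is a 1,3-dipolar cycloaddition of a nitrile imine to an alkene. Partner A is `[CH:3]#[N+:6][NH-:9]`, which bears C3, N6 and N9, and partner B is `COC[C:7]1=[CH:2]CCCC1`, which bears C2 and C7. Let us read the drawing slowly before we go further. C3 is the carbon end of partner A, and N9, which carries a hydrogen, is its nitrogen end, with N6 between them. In partner B, C7 bears the methoxymethyl arm and is a member of the six-membered ring, while C2 is the ring carbon on the other side of the double bond and carries one hydrogen. Two bonds form, C3-C7 and N9-C2, and C7-C2 drops to a single bond while C3-N6 drops from a triple to a double bond. A new ring of five atoms closes, C3, N6, N9, C2 and C7, fused to the six-membered ring we started with.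

Now let us follow the forecaster's reasoning. It reasoned that no bond should break in the strict sense, so the step should be strongly exothermic. The forecaster concluded from this that the transition state should come early, with both forming bonds still long. It judged the alkene to be electron-rich. The occupied pi orbital of the alkene should then feed the empty orbital of the dipole, whose largest lobe should sit on C3. The forecaster took that to steer C3 toward C7, which is probably mistaken, as the alkene's more nucleophilic end is likely the less substituted C2. The forecaster expected stronger orbital overlap to make C3-C7 the shorter forming bond, and it expected N9-C2 to trail. For the height of the climb, the forecaster thought that the dipole should need only slight bending to reach the transition geometry. It reasoned that substitution at C7 and the ring should add to the cost, and that the ether arm should give up some of its freedom.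

We leave the structures and go to the saddle point. The calculation locates it with a single imaginary frequency of 368i cm-1, and the path runs in one stage. Of the stretching of the two forming bonds in the imaginary mode, C3-C7 makes up 72%. Let us take the new contact between the two carbons. Here the optimised structure has a C3-C7 distance of 2.19 Å at the transition state. The forecast of 2.25 Å for C3-C7 turned out 0.06 Å too long, which counts as a hit. Over at the nitrogen end we find an N9-C2 distance of 2.50 Å. The forecast of 2.40 Å for N9-C2 turned out 0.10 Å too short, which counts as a hit.

For the bonds themselves we fix a convention: by bond order is meant the Wiberg bond order in the IAO basis, by charge the IAO charge, at B3LYP-D3(BJ)/def2-SVP. How far have the two forming bonds come? They carry a bond order of 0.30 for C3-C7 at the transition state and a bond order of 0.22 for N9-C2. In the same structure, the bonds inside the partners carry a bond order of 2.07 for C3-N6, a bond order of 1.57 for C7-C2 and a bond order of 1.47 for N6-N9. C3-C7 stands at 31% of its change in bond order, and N9-C2 stands at 23% of its change in bond order. On average the two forming bonds stand at 27% of their change in bond order, with a synchronicity of 0.84 at the transition state. The blind forecast that the transition state would be early holds: the transition state is early.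

Now the energies, and again we fix the terms: the level is ωB97M-V/def2-TZVP//B3LYP-D3(BJ)/def2-SVP in the gas phase, the energies are given in electronic energy and a barrier is counted from the complex of the two partners, unless something else is named. From end to end the path has a -55.9 kcal/mol reaction energy between the minima at the two ends of the path, in electronic energy at ωB97M-V/def2-TZVP//B3LYP-D3(BJ)/def2-SVP in the gas phase. What does the saddle point cost each molecule? Partner A needs 14.0 kcal/mol of electronic energy to distort partner A into its transition-state shape at B3LYP-D3(BJ)/def2-SVP in the gas phase. Partner B needs 6.8 kcal/mol of electronic energy to distort partner B into its transition-state shape at B3LYP-D3(BJ)/def2-SVP in the gas phase. Against these stands an electronic interaction energy of -13.7 kcal/mol between the two distorted partners at the transition state at B3LYP-D3(BJ)/def2-SVP in the gas phase. The 14.0 kcal/mol of electronic energy to distort partner A, the 6.8 kcal/mol of electronic energy to distort partner B and the electronic interaction energy of -13.7 kcal/mol between them add up to the barrier of 7.1 kcal/mol in electronic energy above the separated molecules at B3LYP-D3(BJ)/def2-SVP in the gas phase. Our closing number is a barrier that comes to 14.3 kcal/mol above the complex of the two partners, in electronic energy at ωB97M-V/def2-TZVP//B3LYP-D3(BJ)/def2-SVP in the gas phase. The blind forecast of 12.0 kcal/mol for the barrier in electronic energy above the complex of the two partners at ωB97M-V/def2-TZVP//B3LYP-D3(BJ)/def2-SVP in the gas phase turned out 2.3 kcal/mol too low.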